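What has to be made and broken in `COC(=O)Oc1cccc([C:3]#[N+:8][S-:1])c1.C[CH:5]=[CH2:6]>>COC(=O)Oc1cccc([C:3]2=[N:8][S:1][C@@H:5](C)[CH2:6]2)c1`, and how far does its barrier depend on the kind of calculation?

As drawn, from left to right, this step is a 1,3-dipolar cycloaddition of a nitrile sulfide to an alkene.

Two bonds have to be made, C3-C6 and S1-C5, and no atom leaves either molecule, so nothing is broken outright. What gives way is bond order, in two places. C3-N8 is drawn as a triple bond in the reactant and as a double bond in the product, and C6-C5 drops to a single bond.

Take the molecules one at a time. The nitrile sulfide is a chain of three atoms, C3, N8 and S1, with a formal plus charge on N8 and a formal minus charge on S1. C3 carries a benzene ring, and that ring has a methyl carbonate group at the meta position, joined through an oxygen. S1 is the terminal atom and carries nothing beyond N8. The alkene is propene: C5 bears a methyl group and one hydrogen, and C6 is the methylene end with two hydrogens.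

As drawn, the methylene end C6 joins the carbon C3, and the methyl-bearing C5 joins the sulfur S1. Each end of the three-atom chain takes one end of the alkene.

The product has a new five-membered ring of C3, N8, S1, C5 and C6, and the formal charges are gone. C3 now bears the aryl ring, a double bond to N8 and the methylene C6. S1 is neutral and linked to N8 and C5. C5 keeps its methyl group and hydrogen and is a stereocentre, drawn with one configuration.

Counted from the separated molecules: electronic energies, gas phase, geometries from B3LYP-D3(BJ)/def2-SVP throughout. From M06-2X/def2-TZVP to ωB97M-V/def2-TZVP this step's barrier goes from 10.3 kcal/mol to 8.9 kcal/mol: by -1.4 kcal/mol. Eight of ten of the 453 steps of its class computed alike show a move between -2.0 kcal/mol and -0.9 kcal/mol, with a median of -1.4 kcal/mol: this step lies inside that span. The barrier at M06-2X/def2-TZVP with the class's median added came within 0.6 kcal/mol of the barrier at ωB97M-V/def2-TZVP in eight of ten or more of these steps: allow for as much on a next step of the class. For this step the sum is 8.9 kcal/mol and the barrier at ωB97M-V/def2-TZVP 8.9 kcal/mol: 0.0 kcal/mol apart, within the allowance.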